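What could a forecaster know before any calculation? It saw this much: `CC(=O)[CH:9]=[N+:7]=[N-:6].COC(OC)[C:4]#[CH:5]>>COC(OC)[C:4]1=[CH:5][C@H:9](C(C)=O)[N:7]=[N:6]1`. It knew which bonds change, and it had no energy and no distance to go on. As drawn, from left to right, this step is a 1,3-dipolar cycloaddition of a diazo compound to an alkyne. Partner A is `CC(=O)[CH:9]=[N+:7]=[N-:6]`, which bears N6, N7 and C9, and partner B is `[CH:5]#[C:4]C(OC)OC`, which bears C4 and C5.

What can be read off the drawing? C9 carries an acetyl group and one hydrogen. C4 carries a carbon with two methoxy groups, and C5 is the terminal alkyne carbon with its hydrogen. Two new bonds form, C9-C5 and N6-C4, C9-N7 drops to a single bond, and C5-C4 drops from a triple to a double bond. The product ring holds five atoms: C4, C5, C9, N7 and N6.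

What would somebody holding only this drawing reason from there? The forecaster reasoned that the acetyl group would withdraw electron density from the dipole. The forecaster judged the alkyne to be essentially unactivated. The forecaster concluded that the frontier orbital gap between the partners should set the barrier above their complex. The forecaster expected C9-C5 to be the better developed bond, because the highest occupied orbital should be largest at C9. The forecaster reasoned that N6 would be the poorer donor, and that N6-C4 should stay the longer forming bond. The forecaster expected an early transition state on the way to a ring with normal single bonds.

Each of these claims needs its own number. The first thing to establish is whether the saddle point is genuine. The optimised structure has a single imaginary frequency of 480i cm-1, and the path runs in one stage. What motion does that frequency describe? C9-C5 makes up 62% of the stretching of the two forming bonds in the imaginary mode, and N6-C4 makes up 38% of the stretching of the two forming bonds in the imaginary mode.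

How far apart do the reacting ends stand at that point? Across the carbon-carbon gap the structure has a C9-C5 distance of 2.19 Å at the transition state. The forecast of 2.22 Å for C9-C5 turned out 0.03 Å too long, which counts as a hit. At the nitrogen end the calculation finds an N6-C4 distance of 2.25 Å. The forecast of 2.62 Å for N6-C4 turned out 0.37 Å too long. For scale, the closed ring has a C9-C5 distance of 1.49 Å at the product end of the path and an N6-C4 distance of 1.43 Å.

A distance is still only a distance, and a sceptic wants a measure of the bonding itself. The charges are IAO charges and the bond orders are of Wiberg's kind, in the IAO basis, at B3LYP-D3(BJ)/def2-SVP. On that scale, the bond order of C9-C5 at the transition state, 0.32, and that of N6-C4, 0.28, are about the same. The bonds already present in the partners come out with a bond order of 1.26 for C9-N7 at the transition state, a bond order of 2.53 for C5-C4 and a bond order of 2.28 for N7-N6. Measured against the ring, C9-C5 has covered 32% of the way to its product bond order, and N6-C4 has covered 25% of the way to its product bond order. On average the two forming bonds stand at 29% of their change in bond order. Where on the path does that place the saddle point? The blind forecast that the transition state would be early holds: the saddle point is early.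

Only the energies remain to be asked for. The setting, unless another is named: electronic energy, M06-2X/def2-TZVP//B3LYP-D3(BJ)/def2-SVP, the gas phase, with a barrier measured from the complex of the two partners. The step as a whole comes with a -39.0 kcal/mol reaction energy at M06-2X/def2-TZVP//B3LYP-D3(BJ)/def2-SVP in the gas phase, in electronic energy, between the minima at the two ends of the path. And how high is the climb to the saddle point? The calculation answers with a 23.9 kcal/mol barrier at M06-2X/def2-TZVP//B3LYP-D3(BJ)/def2-SVP in the gas phase, in electronic energy, above the complex of the two partners. The blind forecast of 19.0 kcal/mol for the barrier in electronic energy above the complex of the two partners at M06-2X/def2-TZVP//B3LYP-D3(BJ)/def2-SVP in the gas phase turned out 4.9 kcal/mol too low.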